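`[H]/N=C(C)\[C:7](C)=[N:1]/[CH:4]=[C:2](C)C`

The bonds to watch are C7-C2, C2-C4, C4-N1 and C7-N1, and all four can be read off the reaction as drawn: `[H]/N=C(C)\[C:7](C)=[N:1]/[CH:4]=[C:2](C)C>>[H]/N=C(/C)[C:7]1(C)[N:1]=[CH:4][C:2]1(C)C`. Go through them. On the left, C7 and C2 stand at the two ends of a chain of four atoms, C7, N1, C4, C2, and they share no bond. On the right, C7-C2 forms, and that is the one new bond you have to make. Nothing has to be broken outright, you will notice: the other three bonds stay in place and change their order. C7-N1 drops to a single bond, C2-C4 drops to a single bond, and C4-N1 rises to a double bond.

What do you get? Count the atoms of the new ring: C7, N1, C4 and C2, so a four-membered ring with one nitrogen in it, and that nitrogen is doubly bonded to C4. And the substituents? C2 carries two methyl groups on both sides of the arrow, and C4 keeps its one hydrogen. C7 carries a methyl group and a side chain, a carbon with its own methyl group, doubly bonded to a nitrogen that bears hydrogen. That side chain is drawn with the same bonds on both sides.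

So what is open? How many stages does the path have? Where on it does the transition state lie? How high is the climb to it? And where does the ring stand in energy against the open chain? Let us set the terms. For everything that comes now, the level is B3LYP-D3(BJ)/def2-SVP in the gas phase and the energies are given in electronic energy, unless something else is named; a barrier is counted from the minimum at the reactant end of the path. One more convention: by bond order is meant the Wiberg bond order in the IAO basis, by charge the IAO charge.

Start with the path as a whole. The path has a single stage. Now, where is the transition state? The transition state lies at 53% of the stretch of the path in which the bonds change. Stop there and look at the one pair of atoms that begins unbonded, C7 and C2. 53% into the stretch of the path in which the bonds change, the electronic energy at B3LYP-D3(BJ)/def2-SVP in the gas phase stands at 37.8 kcal/mol above the minimum at the reactant end of the path; C7-C2 is 2.18 Å long (bond order 0.47).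

What does it take to get up there? The calculation puts the climb at a barrier of 37.8 kcal/mol in electronic energy above the minimum at the reactant end of the path at B3LYP-D3(BJ)/def2-SVP in the gas phase. Beside it stands a barrier of 37.6 kcal/mol in electronic energy above the minimum at the reactant end of the path at ωB97M-V/def2-TZVP//B3LYP-D3(BJ)/def2-SVP in the gas phase.

So how would you class this saddle point? Judged by how far the bond changes have come, the transition state is central. And the new bond by itself, where does it reach the middle of its change? C7-C2 reaches half of its change at 54% of the stretch of the path in which the bonds change.

Then stay with the pair C7 and C2 and go on to the close of the stretch in which the bonds change. 100% into the stretch of the path in which the bonds change, the electronic energy at B3LYP-D3(BJ)/def2-SVP in the gas phase stands at 20.6 kcal/mol above the minimum at the reactant end of the path; C7-C2 is 1.69 Å long (bond order 0.87). The point at 100% of that stretch is not the path's end: its energy stands 10.1 kcal/mol above the minimum at the product end of the path. The calculation finds a 10.5 kcal/mol reaction energy in electronic energy between the minima at the two ends of the path at B3LYP-D3(BJ)/def2-SVP in the gas phase.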